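Bonds to make and break, read off `[CH2:6]=[S+:9][O-:8].c1ccc([C:3]#[CH:4])nc1>>c1ccc([C:3]2=[CH:4][O:8][S:9][CH2:6]2)nc1`: C6-C3 forms, O8-C4 forms, and nothing is drawn as breaking outright. That makes two new bonds, both between the partners. Everything else is a change of bond order. C6-S9 is drawn as a double bond in the first partner and drops to a single bond in the product. C3-C4 is drawn as a triple bond in the second partner and ends as a double bond. S9-O8 is drawn single on both sides.

Now the partners, atom by atom. The first is a chain of three heavy atoms: C6 is the methylene end, S9 stands in the middle with a formal plus charge, and O8 is the other end with a formal minus charge. The two ends, C6 and O8, take the new bonds; S9 takes none. The second partner is a pyridine ring with an alkyne on the ring carbon next to nitrogen. C3 is the alkyne carbon joined to that ring carbon, and C4 is the terminal alkyne carbon with its one hydrogen.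

The two ends of the chain span the two alkyne carbons, and the drawing fixes the pairing: C6 goes onto C3, the carbon with the pyridine ring, and O8 goes onto C4. In the product a five-membered ring stands in place of the chain and the alkyne, running C3, C4, O8, S9, C6 and back to C3. The formal charges are gone, and C3-C4 is the one double bond of this new ring. C3 keeps the pyridine ring, C4 keeps its hydrogen and C6 keeps its two hydrogens. At the saddle point the reacting atoms form a ring of five atoms.

Energies are electronic, at B3LYP-D3(BJ)/def2-SVP; the barrier is counted from the complex of the two partners; each number in a solvent rests on single points at the gas-phase geometries and is set against the gas phase; 0.5 kcal/mol or less counts as about the same. For this step the calculation gives a barrier of 18.7 kcal/mol in the gas phase. In acetonitrile the conductor-like model raises the barrier by 0.6 kcal/mol and SMD lowers it by 0.7 kcal/mol. In toluene the conductor-like model raises the barrier by 0.3 kcal/mol and SMD lowers it by 1.0 kcal/mol: the first counts as about the same as in the gas phase. In the conductor-like model the barrier comes out about the same in acetonitrile and in toluene: 0.3 kcal/mol apart. Charges are IAO charges. The labelled atoms are C3 and C4 of the alkyne and C6, S9 and O8 of the three-atom chain: C6-C3 and O8-C4 form, C6-S9 drops to a single bond, C3-C4 ends as a double bond, and S9-O8 is drawn single on both sides. Signs aside, the labelled atoms bear 0.45 e less charge at the transition state than at the reactant end of the path. In every 100 steps computed alike whose labelled atoms bear over 0.10 e less charge, signs aside, at the transition state, acetonitrile in the conductor-like model lowers the barrier in 30, raises it in 35 and leaves it about the same in 35: this step belongs to the 35 with the higher barrier; in SMD acetonitrile lowers this step's barrier. With the geometries unchanged, a better level, ωB97M-V/def2-TZVP, gives this step a gas-phase barrier of 25.8 kcal/mol.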